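Read the groups off the reacting atoms in this drawing: `CC/[CH:1]=[N+:8](/C)[O-:9].C1CC[C:7](=[S:4])CC1>>CC[C@H:1]1[N:8](C)[O:9][C:7]2(CCCCC2)[S:4]1`. As drawn, from left to right, this step is a 1,3-dipolar cycloaddition of a nitrone to a thiocarbonyl group. What sits on the left-hand molecule? Its carbon C1 carries an ethyl group and one hydrogen and is joined by a double bond to N8; N8 also carries a methyl group and O9, with a formal plus charge on N8 and a formal minus charge on O9. And the partner? You are looking at cyclohexanethione, a saturated ring of six carbons with a sulfur doubly bonded to one of them. That ring carbon is C7, its sulfur is S4, and each ring neighbour of C7 is a methylene group. On the right-hand side you find one molecule. Which bonds are new there? C1-S4 forms, and O9-C7 forms. What becomes of the two double bonds? C1-N8 drops to a single bond, and S4-C7 drops to a single bond. N8 and O9 carry no formal charge on this side. The product holds a new ring of five atoms, and that ring shares one atom with the ring of six carbons. You can read the shared atom as C7, which now carries S4 and O9. C1 is drawn with a defined configuration. Each reaction energy is taken between the separate, relaxed molecules of the two sides; all energies are electronic energies in the gas phase; the two levels differ in how the energy is computed, not in the structures: the geometries are those of B3LYP-D3(BJ)/def2-SVP. For this step the calculation gives a reaction energy of -28.4 kcal/mol at B3LYP-D3(BJ)/def2-SVP and of -20.9 kcal/mol at B3LYP-D3(BJ)/def2-TZVP: the reaction energy shifts by +7.5 kcal/mol. Among the 40 steps counted for this class, the shift has its median at +5.3 kcal/mol; +4.3 kcal/mol to +7.0 kcal/mol holds eight of ten; this step is among those counted and lies over that span. For a further step of this class, its reaction energy at B3LYP-D3(BJ)/def2-SVP plus 5.3 kcal/mol stands for the one at B3LYP-D3(BJ)/def2-TZVP, with a margin of 1.7 kcal/mol, that span's farthest reach from its median; the margin tells how well the one level can stand in for the other in this class, not how accurate either is. Applied to this step, the rule turns -28.4 kcal/mol into -23.1 kcal/mol (plus 5.3 kcal/mol); the calculation at B3LYP-D3(BJ)/def2-TZVP has -20.9 kcal/mol, a gap of 2.2 kcal/mol, outside the margin. For steps of this kind the more reliable ωB97M-V/def2-TZVP puts the reaction energy about 10 kcal/mol lower than B3LYP-D3(BJ)/def2-TZVP does, which would make it about -31 kcal/mol for this step.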